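`[CH:8]#[N+:5][O-:3].CN(C)C(=O)[C:7]#[N:9]`

Question: what does this step make and what does it lose, atom by atom, and where does it stand in its class?

Answer: on the left, C8 of `[CH:8]#[N+:5][O-:3]` bears a hydrogen and a triple bond to N5, and C7 of `CN(C)C(=O)[C:7]#[N:9]` bears the dimethylamide carbonyl group and a triple bond to N9; the right side is `CN(C)C(=O)[c:7]1[o:3][n:5][cH:8][n:9]1`. As drawn, from left to right, this step is a 1,3-dipolar cycloaddition of a nitrile oxide to a nitrile.

The nitrile oxide is a chain of three heavy atoms, C8, N5 and O3, with a positive formal charge on N5 and a negative one on O3. Its partner is a cyano group joined through C7 to the carbonyl carbon of a dimethylamide. The product is one neutral molecule, built on a five-membered ring that runs C7, O3, N5, C8, N9 and back to C7. Two bonds are new on the product side: C8-N9 closes between the carbon of the nitrile oxide and the nitrogen of the cyano group, and O3-C7 closes between the oxygen and the cyano carbon. The atom pairs C8-N5 and N9-C7, each joined by a triple bond on the left, are ring bonds in the product. The formal charges on N5 and O3 are gone as well.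

All energies are electronic energies in the gas phase; each reaction energy is taken between the separate, relaxed molecules of the two sides; the two levels differ in how the energy is computed, not in the structures: the geometries are those of B3LYP-D3(BJ)/def2-SVP. At B3LYP-D3(BJ)/def2-SVP this step's reaction energy is -53.8 kcal/mol; at B3LYP-D3(BJ)/def2-TZVP it is -48.1 kcal/mol; the shift is +5.7 kcal/mol. In this class, with 66 steps counted, the median shift is +5.7 kcal/mol, with eight of ten between +4.7 kcal/mol and +6.2 kcal/mol; this step, one of those counted, lies inside that span. As to a further step of the class, the estimate of the reaction energy at B3LYP-D3(BJ)/def2-TZVP is the value at B3LYP-D3(BJ)/def2-SVP plus 5.7 kcal/mol, allowing 1.0 kcal/mol, as far as that span reaches from the median; the margin is on the shift between the two levels alone, not on how accurate either level is. On this step -53.8 kcal/mol plus 5.7 kcal/mol gives -48.1 kcal/mol, which is the value computed at B3LYP-D3(BJ)/def2-TZVP to the tenth.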